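`Fc1ccc([NH2+:4][BH3-:6])cc1.C[C:2](C(F)(F)F)=[O:5]>>Fc1ccc([NH:4][BH2:6])cc1.C[C@@H:2](C(F)(F)F)[OH:5]`

`C1CC([NH2+:4][BH3-:6])C1.C[C:2](C(F)(F)F)=[O:5]>>C1CC([NH:4][BH2:6])C1.C[C@H:2](C(F)(F)F)[OH:5]`

The two reactions shown share their class: either one, taken from left to right as drawn, is a transfer of two hydrogens from an amine borane to a carbonyl group.

The group on N4 is the one group that differs between the two structures: the 4-fluorophenyl member has a six-membered aromatic ring there, and the cyclobutyl member a saturated four-membered ring. In each member the left-hand side holds two molecules. One is an amine borane, in which N4 bears the group and H4, and B6 bears H6; N4 carries a formal positive charge and B6 a formal negative charge. The other is a ketone, whose carbonyl carbon C2 bears a methyl group and a trifluoromethyl group. The right-hand side also holds two molecules: a neutral compound in which N4 is bonded to B6, and an alcohol. H4-O5 and H6-C2 are new bonds. H4-N4 and B6-H6 are lost, and C2-O5 drops to a single bond. C2 now bears four different groups, and the two members draw it with opposite configurations. The changed group stands directly on N4, an atom whose bonds change, on both sides of the reaction. On the right-hand side it belongs to the molecule that holds B6, and the alcohol holding C2 and O5 is a separate molecule. In the 4-fluorophenyl member, fluorine stands on the ring carbon opposite the one bonded to N4.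

Right-hand side less left-hand side, taken between the separate, relaxed molecules of the two sides: that is either member's reaction energy; a difference of 1.0 kcal/mol or less is too close to call; above that, the lower reaction energy is the more negative or less positive one; only the medium changes; the reaction energies stay electronic and at B3LYP-D3(BJ)/def2-SVP; the structures of reactants and products were optimised once, in the gas phase, and both media use them.

Taken in the gas phase, the reaction energy is -31.4 kcal/mol in the 4-fluorophenyl member's case and -26.4 kcal/mol in the cyclobutyl member's: the 4-fluorophenyl member is lower in reaction energy by 5.0 kcal/mol.

In a conductor-like polarizable continuum model of toluene the reaction energy of the 4-fluorophenyl member is -26.6 kcal/mol and that of the cyclobutyl member -21.7 kcal/mol; the two differ by 4.9 kcal/mol, with the 4-fluorophenyl member the lower.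

The difference, the cyclobutyl member's reaction energy less the 4-fluorophenyl member's, is itself a reaction energy: that of a formal exchange, the cyclobutyl member's reaction run forwards and the 4-fluorophenyl member's run backwards.

The shifts from the gas phase to the conductor-like model of toluene are +4.8 kcal/mol (the 4-fluorophenyl member) and +4.7 kcal/mol (the cyclobutyl member); with its sign, the difference is +5.0 kcal/mol before and +4.9 kcal/mol after the change, 0.1 kcal/mol apart.

For this class the count runs over 275 pairs, which draw on 255 reactions: the median shift of a reaction energy is 5.8 kcal/mol in size, the median change of a difference 0.4 kcal/mol; eight in ten differences change by 0.7 kcal/mol or less; 200 pairs can be ranked in the gas phase, and in the conductor-like model of toluene the ranking is unchanged in 192, reversed in none and lost, as too close, in 8; this pair was itself counted for the class.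

For a pair of the class that was not counted, take the difference in the conductor-like model of toluene to be its value in the gas phase: within 0.7 kcal/mol of that value eight times out of ten; of the 200 ranked pairs the ranking survives in 192; one reaction energy alone shifts by 5.8 kcal/mol in the median, at least double the 0.4 kcal/mol of a difference; agreement between the two settings is counted; the accuracy of the continuum model is a separate matter.

Held against that rule, this pair's difference changes by 0.1 kcal/mol, within the rule's 0.7 kcal/mol; in the gas phase as in the conductor-like model of toluene, the lower reaction energy belongs to the 4-fluorophenyl member.

How often such an estimate holds was counted on some computed cases of the class; for further cases it may hold less often.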